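Start with the bonds: in `CC[c:9]1nc[cH:5][n:6][n:2]1.CC(C)(C=O)[C:8]#[CH:1]>>CC[c:9]1nc[cH:5][c:8](C(C)(C)C=O)[cH:1]1.[N:6]#[N:2]` you have to make C9-C1 and C5-C8, and you have to break C9-N2 and N6-C5. As drawn, from left to right, this step is a Diels-Alder reaction of a triazine or pyridazine with an alkyne in which dinitrogen leaves in the same kinetic step. From the saddle point the path followed at this level leads down to the aromatic ring and dinitrogen and passes the bicyclic adduct's geometry without stopping at a minimum. What is the first molecule? It is `CC[c:9]1nc[cH:5][n:6][n:2]1`, a six-membered ring with three nitrogen atoms, in which N2 and N6 stand next to each other. C9 lies between N2 and the third ring nitrogen, and it bears the ethyl group. C5 is bonded to N6 and to an unlabelled ring carbon, and it bears one hydrogen. C9 and C5 stand opposite each other in the ring. And the partner? It is `CC(C)(C=O)[C:8]#[CH:1]`, a terminal alkyne. C1 bears one hydrogen. C8 bears a carbon that carries two methyl groups and the aldehyde group. What becomes of the two nitrogen atoms? N2 and N6 end up outside the ring as `N#N`, with a triple bond between them. What is new in `CC[c:9]1[cH:1][c:8](C(C)(C)C=O)[cH:5]cn1`? Its ring is a pyridine, six-membered with one nitrogen atom, and C1 and C8 are now ring atoms. C9 now bears C1 as well as the ethyl group, and C5 now bears C8 as well as its hydrogen. C1-C8, the triple bond of the alkyne, is now a ring bond. The class here is one where two molecules meet at the saddle point; the barriers stand above the separated molecules, and B3LYP-D3(BJ)/def2-SVP, gas phase, supplied energies, geometries and harmonic frequencies. To the electronic barrier is added the change in zero-point energy, the energy that a molecule's vibrations keep even at absolute zero. On this step a correction of +0.9 kcal/mol links the electronic barrier, 19.0 kcal/mol, to the barrier with zero-point energy, 19.9 kcal/mol. Among 296 steps of this class the correction runs from +0.5 kcal/mol to +1.1 kcal/mol in four cases of five, with +0.8 kcal/mol as its median; the step told here lies inside that range. On a further step of the class add 0.8 kcal/mol to the electronic barrier and keep a margin of 0.3 kcal/mol: that held in at least four of five counted steps. Tried on this step: 19.0 kcal/mol and 0.8 kcal/mol add up to 19.8 kcal/mol; the calculation gives 19.9 kcal/mol: 0.1 kcal/mol off, inside the margin.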